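The forecaster could see the drawn structures, the bonds that change, the level and the medium; it could see no number of the calculation. It could read no energy, no length and no bond order for any point of the path.

The step as drawn is `C/[N:4]=[CH:9]/[CH:6]=[C:7](/c1ccc(Cl)cc1)[O:2][C:5](C)=O>>C[N:4](/[CH:9]=[CH:6]\[C:7](c1ccc(Cl)cc1)=[O:2])[C:5](C)=O`. As drawn, from left to right, this step is a 1,5-shift of an acyl group from oxygen to nitrogen.

In the reactant, C5 is the carbonyl carbon of an acetyl group and is bonded to O2. O2 sits on C7, which also bears the chlorophenyl ring. C7 is double-bonded to C6, C6 is single-bonded to C9, C9 is double-bonded to N4, and N4 carries a methyl group. The two atoms that become joined, N4 and C5, are linked in the reactant through C9, C6, C7 and O2. N4-C5 forms and O2-C5 breaks in the same step. C7-O2 rises to a double bond and C9-C6 rises to a double bond. N4-C9 drops to a single bond and C6-C7 drops to a single bond. The product has a ketone carbonyl at C7 and the acetyl group on N4. The methyl group stays on N4 and the chlorophenyl ring stays on C7.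

The forecaster pictured the lone pair of N4 attacking C5 while O2-C5 loosened. It reasoned that electron density would flow back along the chain. The forecaster judged the imine nitrogen a moderate nucleophile. It reasoned that a cyclic arrangement must form with partial loss of conjugation along the chain. From these two points the forecaster inferred a figure for the barrier. The forecaster thought that the product should lie below the reactant. It inferred that the transition state should come before the carbon-nitrogen bond was complete. The forecaster argued that the tetrahedral geometry at C5 demanded partial bonds of comparable length. It therefore concluded that the transition state should be central. It expected N4-C5 to be somewhat longer than O2-C5, with both stretched beyond normal single bonds.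

The calculation locates a transition state with a single imaginary frequency of 315i cm-1. Of the stretching of the two forming and breaking bonds in the imaginary mode, N4-C5 makes up 83%.

The bond that breaks starts from O2-C5 at 1.38 Å at the reactant end of the path. The optimised saddle point has O2-C5 at 1.54 Å at the transition state. The forecast of 1.72 Å for O2-C5 came out 0.18 Å too long.

The new bond appears in the same structure with N4-C5 at 1.86 Å. The forecast of 1.80 Å for N4-C5 came out 0.06 Å too short, which counts as a hit. The finished amide has N4-C5 at 1.41 Å at the product end of the path.

Attention now turns to the energy of this passage. For all energies in this account, the level is ωB97X-D/def2-TZVP//B3LYP-D3(BJ)/def2-SVP in the gas phase and the energies are given in electronic energy, unless something else is named; a barrier is counted from the minimum at the reactant end of the path. The climb to the saddle point comes out as an 8.8 kcal/mol barrier in electronic energy above the minimum at the reactant end of the path at ωB97X-D/def2-TZVP//B3LYP-D3(BJ)/def2-SVP in the gas phase. The blind forecast of 26.0 kcal/mol for the barrier in electronic energy above the minimum at the reactant end of the path at ωB97X-D/def2-TZVP//B3LYP-D3(BJ)/def2-SVP in the gas phase came out 17.2 kcal/mol too high. The step as a whole has a reaction energy of -7.4 kcal/mol in electronic energy between the minima at the two ends of the path at ωB97X-D/def2-TZVP//B3LYP-D3(BJ)/def2-SVP in the gas phase.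

What remains is the electronic picture of the saddle point. For charges and bond orders, the charges are IAO charges and the bond orders are of Wiberg's kind, in the IAO basis, at B3LYP-D3(BJ)/def2-SVP. The three atoms at the reacting centre start with -0.27 e on N4 at the reactant end of the path, -0.33 e on O2 and 0.54 e on C5. At the saddle point they carry -0.19 e on N4 at the transition state, -0.37 e on O2 and 0.51 e on C5.

The chain between the reacting atoms has a bond order of 1.24 for C9-C6 and a bond order of 1.20 for C7-O2. Its other two bonds stand at a bond order of 1.64 for N4-C9 and a bond order of 1.49 for C6-C7. The two bonds at the migrating carbon have a bond order of 0.44 for N4-C5 and a bond order of 0.69 for O2-C5.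

How far have these two bonds come? N4-C5 has made 40% of its change in bond order. O2-C5 has made 29% of its change in bond order. On average the two forming and breaking bonds stand at 35% of their change in bond order. The same structure shows a synchronicity of 0.85 at the transition state. The blind forecast that the transition state would be central does not hold: the transition state is early.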